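A: Two bonds have to break in `CC(C)(C)[C@H]1C[C@H:3]2[CH:9]=[N:4][C@@H:6]1[N:7]=[N:5]2`: C3-N5 and N7-C6. None has to be made as drawn. Others change their order: C3-C9 rises to a double bond, C6-N4 rises to a double bond, N4-C9 drops to a single bond, and N5-N7 ends as the triple bond of the departing dinitrogen.

B: What does the skeleton look like?

A: C3 and C6 are bridgeheads joined by three bridges of two atoms each: N5 and N7 in one, C9 and N4 in the second, and in the third a methylene carbon and the carbon that bears the tert-butyl group. With the nitrogen bridge gone, what remains is the six-membered ring of `CC(C)(C)[C@@H]1C=NC=CC1`, and `N#N` is the other product.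

B: Where was the saddle point found?

A: The saddle point and the minima on both sides were optimised at B3LYP-D3(BJ)/def2-SVP. Every other level here is a single point on those structures.

B: Then two questions are open. How high is the barrier, and how far does that number differ from level to level on these structures?

A: One convention comes ahead of any energy: unless something else is named, an energy here is an electronic energy at B3LYP-D3(BJ)/def2-SVP in the gas phase, and a barrier is counted from the reactant at its lowest located minimum. Let us take the shifts ahead of the barriers.

B: Begin with a change of basis set alone.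

A: Going from B3LYP-D3(BJ)/def2-SVP to B3LYP-D3(BJ)/6-31G(d)//B3LYP-D3(BJ)/def2-SVP, in electronic energy in the gas phase, moves the barrier, counted from the reactant at its lowest located minimum, by 0.2 kcal/mol, which counts as about the same.

B: And the other basis set under that same name?

A: Going from B3LYP-D3(BJ)/def2-SVP to B3LYP-D3(BJ)/def2-TZVP//B3LYP-D3(BJ)/def2-SVP, in electronic energy in the gas phase, lowers the barrier, counted from the reactant at its lowest located minimum, by 1.4 kcal/mol.

B: Now a different name on the basis set of that earlier single point.

A: Going from B3LYP-D3(BJ)/def2-SVP to M06-2X/6-31G(d)//B3LYP-D3(BJ)/def2-SVP, in electronic energy in the gas phase, raises the barrier, counted from the reactant at its lowest located minimum, by 2.7 kcal/mol.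

B: Two levels remain.

A: Next, going from B3LYP-D3(BJ)/def2-SVP to ωB97M-V/def2-TZVP//B3LYP-D3(BJ)/def2-SVP, in electronic energy in the gas phase, raises the barrier, counted from the reactant at its lowest located minimum, by 3.2 kcal/mol. Lastly, going from B3LYP-D3(BJ)/def2-SVP to ωB97X-D/6-311+G(d,p)//B3LYP-D3(BJ)/def2-SVP, in electronic energy in the gas phase, raises the barrier, counted from the reactant at its lowest located minimum, by 3.8 kcal/mol.

B: And the barriers themselves, in that order?

A: Keeping the structures of the saddle point and of the minima on both sides as B3LYP-D3(BJ)/def2-SVP gave them, the barrier in electronic energy above the reactant at its lowest located minimum in the gas phase is 7.5 kcal/mol at B3LYP-D3(BJ)/def2-SVP, 7.3 kcal/mol at B3LYP-D3(BJ)/6-31G(d), 6.1 kcal/mol at B3LYP-D3(BJ)/def2-TZVP, 10.2 kcal/mol at M06-2X/6-31G(d), 10.7 kcal/mol at ωB97M-V/def2-TZVP and 11.3 kcal/mol at ωB97X-D/6-311+G(d,p).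

B: What about the two sides of the step, the bicycle against the ring and dinitrogen?

A: For the step as a whole, the calculation has a reaction energy in electronic energy between the separate, relaxed molecules of the two sides at B3LYP-D3(BJ)/def2-SVP in the gas phase that comes to -29.5 kcal/mol. Next comes a reaction energy in electronic energy between the separate, relaxed molecules of the two sides at B3LYP-D3(BJ)/6-31G(d)//B3LYP-D3(BJ)/def2-SVP in the gas phase that comes to -27.5 kcal/mol. After that stands a reaction energy in electronic energy between the separate, relaxed molecules of the two sides at B3LYP-D3(BJ)/def2-TZVP//B3LYP-D3(BJ)/def2-SVP in the gas phase that comes to -35.6 kcal/mol.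

B: And the remaining three?

A: In the same order there is a reaction energy in electronic energy between the separate, relaxed molecules of the two sides at M06-2X/6-31G(d)//B3LYP-D3(BJ)/def2-SVP in the gas phase that comes to -28.7 kcal/mol. Then comes a reaction energy in electronic energy between the separate, relaxed molecules of the two sides at ωB97M-V/def2-TZVP//B3LYP-D3(BJ)/def2-SVP in the gas phase that comes to -33.3 kcal/mol. Lastly stands a reaction energy in electronic energy between the separate, relaxed molecules of the two sides at ωB97X-D/6-311+G(d,p)//B3LYP-D3(BJ)/def2-SVP in the gas phase that comes to -31.8 kcal/mol.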